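Look at the groups on the reacting atoms. On the left you have `[Cl:5][C:3][Cl:7]`, where C3 carries two chlorine atoms, Cl5 and Cl7, and nothing else, and `C[C:4]#[C:6]C=O`, an alkyne whose C4 bears a methyl group and whose C6 bears an aldehyde group. On the right you have `C[C:4]1=[C:6](C=O)[C@@:3]1([Cl:5])[Cl:7]`, a single molecule with a three-membered ring of C3, C4 and C6.

As drawn, from left to right, this step is an addition of a singlet carbene to an alkyne (a cyclopropene forms).

Which bonds are new on the right? C3-C4 and C3-C6, two bonds that both start from C3. Which bond is gone? None: the drawing shows two bonds made and no bond lost. What of the link between the alkyne carbons? C4-C6 is drawn triple on the left and double on the right. And the neighbours? C3 has two bonded atoms on the left and four on the right. C4 and C6 each have two bonded atoms on the left and three on the right, with C3 as the new neighbour of both.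

One set of geometries, optimised at B3LYP-D3(BJ)/def2-SVP, serves both levels; by reaction energy is meant the difference between the separate, relaxed molecules of the two sides; all energies are electronic energies in the gas phase. This step's reaction energy is -70.4 kcal/mol at B3LYP-D3(BJ)/def2-SVP and -63.0 kcal/mol at B3LYP-D3(BJ)/def2-TZVP: a shift of +7.4 kcal/mol. Among the 239 steps counted for this class, the shift has its median at +8.1 kcal/mol; +6.8 kcal/mol to +9.2 kcal/mol holds eight of ten; this step is among those counted and lies inside that span. With a further step of this class in hand, add 8.1 kcal/mol to the value at B3LYP-D3(BJ)/def2-SVP, and the result estimates that step's reaction energy at B3LYP-D3(BJ)/def2-TZVP, give or take 1.3 kcal/mol, as far as that span reaches from the median; that margin is on the change of level alone. This step by the rule: -70.4 kcal/mol plus 8.1 kcal/mol comes to -62.3 kcal/mol; the calculation at B3LYP-D3(BJ)/def2-TZVP has -63.0 kcal/mol; the difference, 0.7 kcal/mol, is inside the margin.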